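`O=C(C(F)(F)F)[C@@H:10]1[CH2:11][C@@H:6]2[CH:4]=[CH:2][C@H:7]1[CH:9]=[CH:5]2`

The one substituent on the drawn skeleton is a trifluoroacetyl group, and it sits on C10, a reacting carbon, with the methylene C11 on one side and the bridgehead C7 on the other: `O=C(C(F)(F)F)[C@@H:10]1[CH2:11][C@@H:6]2[CH:4]=[CH:2][C@H:7]1[CH:9]=[CH:5]2>>O=C(C(F)(F)F)[CH:10]=[CH2:11].[cH:6]1[cH:4][cH:2][cH:7][cH:9][cH:5]1`.

The step drawn here, read from left to right, is a retro-Diels-Alder loss of an alkene from a bicyclooctadiene to an arene.

The reactant is a cage of eight ring carbons with two bridgeheads, C6 and C7, each bearing one hydrogen. Three bridges join them, each two carbons long. In one, C4 and C2 are joined by a double bond. In another, C5 and C9 are joined by a double bond. The third is the saturated pair C10 and C11. C6 is bonded to C4, C5 and C11, and C7 is bonded to C2, C9 and C10. Any two bridges close a six-membered ring through the bridgeheads. C10 bears one hydrogen and the carbonyl carbon of the trifluoroacetyl group. C11 bears two hydrogens and has no substituent. No bond inside the trifluoroacetyl group is among those that change.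

Across the arrow, one molecule becomes two. C6-C11 breaks and C7-C10 breaks, which cuts the saturated bridge from both bridgeheads. No bond forms between atoms that were unbonded. C10-C11 rises to a double bond. The new alkene carries the trifluoroacetyl group on C10 and ends in a methylene at C11. The six carbons left behind, C6, C4, C2, C7, C9 and C5, make up the ring of benzene, each with its one hydrogen. C6-C4, C6-C5, C2-C7 and C7-C9, drawn single in the reactant, gain double-bond character, and C4-C2 and C9-C5, drawn double in the reactant, are now ring bonds of benzene too.

Both barriers count from the reactant at its lowest located minimum, at B3LYP-D3(BJ)/def2-SVP in the gas phase, with geometries and harmonic frequencies of that level; in this class one molecule passes through the saddle point. The energy that vibrations keep at absolute zero, the zero-point energy, differs between starting point and saddle point: that difference is added. 18.2 kcal/mol in electronic energy, 16.3 kcal/mol with zero-point energy: a correction of -1.9 kcal/mol. 113 reactions of the class are counted: their median correction is -2.7 kcal/mol, and four of five run from -3.0 kcal/mol to -2.5 kcal/mol. Among these reactions a correction of -2.7 kcal/mol brought the electronic barrier to the one with zero-point energy, within a margin of 0.3 kcal/mol, in at least four cases in five. Here: 15.5 kcal/mol with the median correction, 16.3 kcal/mol by the calculation: 0.8 kcal/mol apart, outside the margin. B3LYP-D3(BJ)/def2-SVP puts this step's electronic barrier too low: on the same geometries ωB97M-V/def2-TZVP gives 26.8 kcal/mol.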